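`C[N+:2](=[CH2:8])[N-:4]C(=O)C(F)(F)F.c1coc([C:1]#[CH:6])c1>>C[N:2]1[CH2:8][C:1](c2ccco2)=[CH:6][N:4]1C(=O)C(F)(F)F`

`CCC(=O)[N-:4][N+:2](C)=[CH2:8].c1coc([C:1]#[CH:6])c1>>CCC(=O)[N:4]1[N:2](C)[CH2:8][C:1](c2ccco2)=[CH:6]1`

Read from left to right, both reactions drawn here are of one class: each is a 1,3-dipolar cycloaddition of an azomethine imine to an alkyne.

What stays the same in the trifluoromethyl member and the ethyl member: the alkyne, the three-atom chain that adds to it, and the reacting atoms. The alkyne is a furan ring with an ethynyl group on the ring carbon next to the ring oxygen. C1 is the alkyne carbon bonded to the furan ring, and C6 is the terminal alkyne carbon, which carries a hydrogen. The other molecule is built on the chain C8, N2, N4. C8 is a methylene end joined to N2 by a double bond. N2 carries a methyl group and the formal positive charge, and N4 carries an acyl group and the formal negative charge.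

Two bonds form in each reaction: C8-C1 and N4-C6. No bond breaks. The C8-N2 double bond drops to a single bond, and the C1-C6 triple bond drops to a double bond.

The one change sits on the carbonyl carbon of the acyl group: a trifluoromethyl group in the trifluoromethyl member, an ethyl group in the ethyl member. That carbonyl carbon is bonded to N4, which gains a bond. The changed group is bonded to the carbonyl carbon and to no reacting atom.

Each product is neutral and holds a five-membered ring of three carbons and two adjacent nitrogens. N2 keeps its methyl group, N4 its acyl group and C1 its furan ring.

Which barrier is the lower is said only for gaps over 1.0 kcal/mol; for either member a barrier is the height above the separated molecules; the barriers are given in electronic energy, all of them at B3LYP-D3(BJ)/def2-SVP; one set of geometries, from the gas phase, serves both media.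

In the gas phase one finds a barrier of 3.8 kcal/mol for the trifluoromethyl member and of 4.1 kcal/mol for the ethyl member; the gap, 0.3 kcal/mol, is too close to call.

The barriers in a conductor-like polarizable continuum model of acetonitrile are 8.5 kcal/mol for the trifluoromethyl member and 6.9 kcal/mol for the ethyl member: the two lie 1.6 kcal/mol apart, and the ethyl member has the lower barrier.

The trifluoromethyl member's barrier moves by +4.7 kcal/mol from the gas phase to the conductor-like model of acetonitrile, the ethyl member's by +2.8 kcal/mol; the gap, the ethyl member's barrier less the trifluoromethyl member's, goes from +0.3 kcal/mol to -1.6 kcal/mol: a move of 1.9 kcal/mol.

Among 150 counted pairs that 171 reactions of the class form, barriers move by 3.3 kcal/mol in the median, gaps by 0.6 kcal/mol, each taken without its sign; in eight of ten pairs the gap moves by 1.2 kcal/mol at most; 104 of the pairs have a gap that is called in the gas phase: in the conductor-like model of acetonitrile the order is kept in 83 of these, turned round in none and too close to call in 21; the class's count takes in this pair too.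

Should a further pair of this class come up, what the gap is in the gas phase serves as the estimate in the conductor-like model of acetonitrile, and eight of ten stay within 1.2 kcal/mol of that; the barriers themselves move at least twice as far: 3.3 kcal/mol in the median against 0.6 kcal/mol; these numbers are on the change of medium alone, not on how true the continuum model is.

This pair's own move of the gap, 1.9 kcal/mol, lies beyond the 1.2 kcal/mol that covers eight cases of ten; and an order that cannot be called in the gas phase is called in the conductor-like model of acetonitrile: the lower barrier is the ethyl member's.

How often such an estimate holds was counted on some computed cases of the class; for further cases it may hold less often.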